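Start with what the drawing of `CC/[CH:2]=[CH:4]/[CH2:7][B:8](Cl)Cl>>CC[C@@H:2]([CH:4]=[CH2:7])[B:8](Cl)Cl` shows. On the left, B8 carries two chlorine atoms and stands on the methylene carbon C7. C7 is joined to C4, and C4 is double-bonded to C2, which bears an ethyl group. On the right, B8 and its two chlorine atoms stand on C2, next to the ethyl group, and C4 is double-bonded to C7, a methylene end. C2 now carries four different groups: a hydrogen atom, the ethyl group, B8 and C4. The chlorine atoms stay on B8 and the ethyl group stays on C2 from left to right. The same atoms stand on both sides, so the two structures are isomers.

B8-C2 forms and B8-C7 breaks. C7-C4 rises to a double bond and C4-C2 drops to a single bond. C4 stands between C2 and C7 and has no bond to B8 in either structure. As drawn, from left to right, this step is a 1,3-borotropic shift of an allylboron compound.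

The boron atom thus has to pass from one end of a three-carbon chain to the other. What happens along the way is for the calculation to tell. Here the level is B3LYP-D3(BJ)/def2-SVP in the gas phase, energies are told in electronic energy and a barrier is measured from the minimum at the reactant end of the path, save where something else is named. Bond orders are Wiberg bond orders in the IAO basis and charges are IAO charges. The atom to watch is B8, and the distances to read are those to C2 and C7. 1% into the stretch of the path in which the bonds change, the electronic energy at B3LYP-D3(BJ)/def2-SVP in the gas phase stands at 9.0 kcal/mol above the minimum at the reactant end of the path; B8-C2 is 2.65 Å long (bond order 0.11), B8-C7 is 1.57 Å long (0.96).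

Where does the transition state lie? 62% of the stretch of the path in which the bonds change lies before the transition state.

How high does it stand? The calculation gives a barrier that comes to 24.0 kcal/mol above the minimum at the reactant end of the path, in electronic energy at B3LYP-D3(BJ)/def2-SVP in the gas phase. Beside it stands a barrier that comes to 21.1 kcal/mol above the minimum at the reactant end of the path, in electronic energy at ωB97M-V/def2-TZVP//B3LYP-D3(BJ)/def2-SVP in the gas phase. The path has a single stage.

How far have the two bonds at the boron atom come by then, counted in bond order? At the transition state the two forming and breaking bonds stand, on average, at 55% of their change in bond order; under 40% counts as early and over 60% as late, so it is central; the per cent of the stretch measures something else, the place on the way.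

And what are the distances at B8 at that saddle point? 62% into the stretch of the path in which the bonds change, the electronic energy at B3LYP-D3(BJ)/def2-SVP in the gas phase stands at 24.0 kcal/mol above the minimum at the reactant end of the path; B8-C2 is 1.76 Å long (bond order 0.64), B8-C7 is 1.85 Å long (0.57).

Past the saddle point, the distances to read are again those from B8 to C2 and C7. 98% into the stretch of the path in which the bonds change, the electronic energy at B3LYP-D3(BJ)/def2-SVP in the gas phase stands at 11.3 kcal/mol above the minimum at the reactant end of the path; B8-C2 is 1.57 Å long (bond order 0.94), B8-C7 is 2.57 Å long (0.12).

The point at 98% of that stretch is not the path's end: its energy stands 8.7 kcal/mol above the minimum at the product end of the path. The step comes with a 2.6 kcal/mol reaction energy between the minima at the two ends of the path, in electronic energy at B3LYP-D3(BJ)/def2-SVP in the gas phase.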